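The bonds to be made and broken are read off the atom labels of `ClC=[C:8]=[O:6].CO[CH:4]=[C:9]=O>>CO[C@@H:4]1/[C:8](=C\Cl)[O:6][C:9]1=O`. As drawn, from left to right, this step is a [2+2] cycloaddition of two ketenes to a 4-alkylidene beta-lactone (the diketene type). The left-hand molecule, `ClC=[C:8]=[O:6]`, is chloroketene: its central carbon C8 is double-bonded to O6 and to an unlabelled carbon that bears the chlorine and one hydrogen. The right-hand molecule, `CO[CH:4]=[C:9]=O`, is methoxyketene: its central carbon C9 is double-bonded to C4 and to an unlabelled oxygen, and C4 bears the methoxy group and one hydrogen. Two new bonds form between the molecules. C4-C8 joins the methoxy-bearing end of methoxyketene to the central carbon of chloroketene, and C9-O6 joins the central carbon of methoxyketene to the oxygen of chloroketene. Two bonds inside the molecules change as well: C4-C9 drops to a single bond, and C8-O6 drops to a single bond. Each of these two atom pairs stays bonded, so no pair of atoms comes apart in this step. The double bond from C8 to the chlorine-bearing carbon is drawn on both sides of the arrow, and so is the double bond from C9 to its unlabelled oxygen. The product, `CO[C@@H:4]1/[C:8](=C\Cl)[O:6][C:9]1=O`, contains a new four-membered ring made up of C4, C8, O6 and C9. C4 is now a stereocentre, C8 carries the chlorine-bearing carbon as an exocyclic double bond, and C9 is a ring carbonyl carbon bonded to O6. Counted from the separated molecules: electronic energies, gas phase, geometries from B3LYP-D3(BJ)/def2-SVP throughout. 6.9 kcal/mol at B3LYP-D3(BJ)/def2-SVP, 11.2 kcal/mol at ωB97M-V/def2-TZVP: this step's barrier moves by +4.3 kcal/mol between the two. Among the 266 steps of its class computed alike the median move is +2.4 kcal/mol; between +0.7 kcal/mol and +3.4 kcal/mol lie eight of ten: this step lies over the upper end of that span. Add the class's median to a barrier at B3LYP-D3(BJ)/def2-SVP: in eight of ten or more of these steps the sum lay within 1.7 kcal/mol of the barrier at ωB97M-V/def2-TZVP; on a next step of the class allow for as much. This step's own sum, 9.3 kcal/mol, misses its barrier at ωB97M-V/def2-TZVP by 1.9 kcal/mol: more than the allowance.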